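`C/[C:3](=[N:4]\O)[CH2:1][CH:8]=O`

A methyl group on C3, a hydroxyl group on N4 and a carbonyl oxygen on C8 stand at the reacting atoms of this step: `C/[C:3](=[N:4]\O)[CH2:1][CH:8]=O>>C[C:3]([N:4](O)[CH:8]=O)=[CH2:1]`. The steps classed with this one are steps that start from one molecule, taken from a public data set and computed anew; they share one pattern of bonds with it: a carbon-nitrogen bond forms, a carbon-carbon bond breaks, a carbon-carbon single bond becomes a double bond and a carbon-nitrogen double bond becomes a single bond. In the steps of one class the same bonds change and the same ones share an atom; the members have at most 10 non-hydrogen atoms.

What is the starting molecule? It is an oxime on an open chain of four carbons. The double bond C3-N4 joins the chain to the nitrogen, and N4 bears the hydroxyl group. C3 bears the methyl group and is also joined to the methylene carbon C1. C1 is joined to C8, the carbon of an aldehyde group, which bears one hydrogen and the double-bonded oxygen.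

Which bonds change, and between which atoms? C1-C8 breaks and C8-N4 forms. C3-N4 drops to a single bond, and C1-C3 rises to a double bond. At the saddle point, C1, C3, N4 and C8 make a ring of four atoms.

What does the product hold that the reactant lacks? It is a formamide: C8 now bears N4, and N4 bears the hydroxyl group and the alkene carbon C3. C1 is now a methylene end, double-bonded to C3.

The two barriers told here count from the minimum at the reactant end of the path; in this class one molecule passes through the saddle point; all at B3LYP-D3(BJ)/def2-SVP in the gas phase, the geometries and harmonic frequencies too. A barrier with zero-point energy is the electronic barrier plus the change in the energy that vibrations retain at absolute zero. This step's barrier: 45.3 kcal/mol in electronic energy, 44.0 kcal/mol with zero-point energy; the correction is -1.3 kcal/mol. 281 of this class's steps give a median correction of -2.1 kcal/mol; their middle four fifths span -3.2 kcal/mol to -1.4 kcal/mol; the step told here lies over that range. A margin of 1.1 kcal/mol around the electronic barrier less 2.1 kcal/mol took in at least four in five of these steps: keep it for a further step. 45.3 kcal/mol less 2.1 kcal/mol leaves 43.2 kcal/mol; computed: 44.0 kcal/mol; the gap, 0.8 kcal/mol, lies inside the margin; the margin is the longer of that range's two sides from the median, so a step beyond the end nearer the median can still lie inside it.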